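`C[C:6](=[O:9])/[CH:3]=[CH:2]\[O:8][CH:1]=O>>C/[C:6]([O:9][CH:1]=O)=[CH:3]/[CH:2]=[O:8]`

`C[C:6](=[O:9])/[CH:3]=[CH:2]\[O:8][C:1](=O)c1ccccc1F>>C/[C:6]([O:9][C:1](=O)c1ccccc1F)=[CH:3]/[CH:2]=[O:8]`

Each of the two reactions drawn here, read from left to right, is a 1,5-shift of an acyl group between the two oxygens of an enol ester of a 1,3-dicarbonyl compound.

The hydrogen member and the 2-fluorophenyl member share one skeleton: a methyl group on C6, C6 double-bonded to the ketone oxygen O9, then C3 and C2 joined by a double bond, with C2 bearing O8. O8 is the ester oxygen. It links C2 to the acyl carbon C1, which also holds a carbonyl oxygen of its own. In each reactant, O9 has no bond to C1.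

The bond changes are the same in both members. O9-C1 forms and O8-C1 breaks, so the acyl group is on O9 in the product. Along the chain, C6-C3 rises to a double bond, C2-O8 rises to a double bond, O9-C6 drops to a single bond, and C3-C2 drops to a single bond.

The one group that differs stands on C1, the atom where one bond forms and the other breaks. In the hydrogen member, C1 carries a hydrogen. In the 2-fluorophenyl member, it carries a benzene ring with a fluorine on the ring carbon next to the one bonded to C1. The group therefore sits directly on a reacting atom, and the fluorine stands further off, on the ring.

Each product is again an enol ester, now with O9 as the ester oxygen on C6, and with an aldehyde at C2, where O8 is the carbonyl oxygen.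

Every barrier below is an electronic energy in the gas phase; the geometries come from B3LYP-D3(BJ)/def2-SVP for both levels; a barrier means, for both members, the height above the reactant at its lowest located minimum; which barrier is the lower is said only for gaps over 1.0 kcal/mol.

The hydrogen member's barrier stands at 14.5 kcal/mol and the 2-fluorophenyl member's at 16.6 kcal/mol at B3LYP-D3(BJ)/def2-SVP; between the two lies a gap of 2.1 kcal/mol, the hydrogen member being the lower.

At B3LYP-D3(BJ)/def2-TZVP the barrier is 14.5 kcal/mol for the hydrogen member and 17.0 kcal/mol for the 2-fluorophenyl member; between the two lies a gap of 2.5 kcal/mol, the hydrogen member being the lower.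

Going from B3LYP-D3(BJ)/def2-SVP to B3LYP-D3(BJ)/def2-TZVP, the barrier of the hydrogen member moves by 0.0 kcal/mol, that of the 2-fluorophenyl member by +0.4 kcal/mol; the gap between the two, counted as the 2-fluorophenyl member's barrier less the hydrogen member's, changes from +2.1 kcal/mol to +2.5 kcal/mol, by 0.4 kcal/mol.

For the 311 pairs counted in this class, which 235 reactions make up, by size, the median move is 0.3 kcal/mol for a barrier and 0.3 kcal/mol for a gap, and eight gaps of ten move by 0.7 kcal/mol or less; counted over the 175 pairs whose gap is called at B3LYP-D3(BJ)/def2-SVP: the same order at B3LYP-D3(BJ)/def2-TZVP in 144, the other order in none, too close to call in 31; the count takes in this pair too.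

With a further pair of the class in view, what the gap is at B3LYP-D3(BJ)/def2-SVP serves as the estimate at B3LYP-D3(BJ)/def2-TZVP, and eight of ten stay within 0.7 kcal/mol of that; the barriers themselves move no further in this class: 0.3 kcal/mol in the median against 0.3 kcal/mol; the 0.7 kcal/mol comes from the spread of the gaps' moves and says nothing of the error of either level.

Worked on this pair: a move of 0.4 kcal/mol, within the allowance of 0.7 kcal/mol; the hydrogen member has the lower barrier at B3LYP-D3(BJ)/def2-SVP and at B3LYP-D3(BJ)/def2-TZVP alike: the order holds.

How often such an estimate holds was counted on some computed cases of the class; for further cases it may hold less often.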